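Take the two ketones as you would draw them, `C[C:6](=[O:7])CN(C)C(C)=O` and `C[C:6](=[O:7])CC1OCCO1`, each meeting ammonia borane, `[BH3-:1][NH3+:5]`. What sits on the reacting atoms? In both, the carbonyl carbon C6 carries O7, a methyl group and a methylene. The one change stands on that methylene, one atom away from C6. In the acetyl(methyl)amino member the methylene is bonded directly to a nitrogen that carries an acetyl and a methyl group. In the other member it is bonded to the carbon between the two oxygens of a dioxolane ring.

Which bonds must change? H1 travels from B1 to C6 and H5 travels from N5 to O7. So H1-C6 and H5-O7 form, B1-H1 and H5-N5 break, and C6-O7 drops to a single bond.

What should the change do to the barrier? The forecaster reasoned that the nitrogen's lone pair would be tied up in the amide and that the group would make C6 more electrophilic. The forecaster judged that the pull of the dioxolane group on C6 in the other ketone would be weak. The forecaster pictured the amide oxygen within reach of the hydrogens left on N5, in a contact that would stabilise the transition state. The forecaster concluded that the acetyl(methyl)amino ketone would have the lower barrier, and it guessed the size of the gap.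

Barriers are counted from the separated molecules; unless something else is named they are given in electronic energy, in the gas phase, at ωB97M-V/def2-TZVP//B3LYP-D3(BJ)/def2-SVP. The blind forecast that the acetyl(methyl)amino member would have the lower barrier holds: the barrier in electronic energy above the separated molecules at ωB97M-V/def2-TZVP//B3LYP-D3(BJ)/def2-SVP in the gas phase for the 1,3-dioxolan-2-yl member, 7.0 kcal/mol, is higher than that for the acetyl(methyl)amino member, 5.9 kcal/mol. On the size of the gap, the blind forecast of 2.0 kcal/mol for the gap by which the acetyl(methyl)amino member would lie below the other, both barriers taken in electronic energy above the separated molecules at ωB97M-V/def2-TZVP//B3LYP-D3(BJ)/def2-SVP in the gas phase, came out 0.9 kcal/mol too large, which counts as a hit. Set side by side, the barrier in electronic energy above the separated molecules at ωB97M-V/def2-TZVP//B3LYP-D3(BJ)/def2-SVP in the gas phase of the acetyl(methyl)amino member lies 1.1 kcal/mol below that of the 1,3-dioxolan-2-yl member.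

Now you can open up the two transition states. By bond order is meant the Wiberg bond order in the IAO basis, at B3LYP-D3(BJ)/def2-SVP. Begin at the carbon beside the changed methylene, with the new bond H1-C6. H1-C6 at the transition state of the 1,3-dioxolan-2-yl member, 1.41 Å, is longer than that bond at the transition state of the acetyl(methyl)amino member, 1.33 Å, and the share of its change in bond order that H1-C6 has made at the transition state of the 1,3-dioxolan-2-yl member, 43%, is smaller than that at the transition state of the acetyl(methyl)amino member, 51%. Then take the bond that H1 leaves, B1-H1, which breaks. B1-H1 at the transition state of the 1,3-dioxolan-2-yl member, 1.35 Å, is shorter than that bond at the transition state of the acetyl(methyl)amino member, 1.40 Å, and the share of its change in bond order that B1-H1 has made at the transition state of the 1,3-dioxolan-2-yl member, 45%, is smaller than that at the transition state of the acetyl(methyl)amino member, 53%. How do these two compare inside each member? B1-H1 and H1-C6 are about equally far along at the transition state of the 1,3-dioxolan-2-yl member, and B1-H1 and H1-C6 are about equally far along at the transition state of the acetyl(methyl)amino member.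

What about the proton H5, passing between N5 and O7? The two members are about the same in the H5-O7 distance and the H5-N5 distance, all at the transition state. The share of its change in bond order that H5-O7 has made at the transition state of the acetyl(methyl)amino member, 37%, is larger than that at the transition state of the 1,3-dioxolan-2-yl member, 31%, and the share of its change in bond order that H5-N5 has made at the transition state of the acetyl(methyl)amino member, 37%, is larger than that at the transition state of the 1,3-dioxolan-2-yl member, 31%. H5-O7 and H5-N5 are about equally far along at the transition state of the 1,3-dioxolan-2-yl member, and H5-O7 and H5-N5 are about equally far along at the transition state of the acetyl(methyl)amino member. Now set the proton against the hydride. At the transition state of the acetyl(methyl)amino member, H5-N5 is less advanced than B1-H1.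

Where on the path does each saddle point stand? The transition state of the 1,3-dioxolan-2-yl member is early, while the transition state of the acetyl(methyl)amino member is central. And where does the step end? The reaction energy in electronic energy between the separate, relaxed molecules of the two sides at ωB97M-V/def2-TZVP//B3LYP-D3(BJ)/def2-SVP in the gas phase for the 1,3-dioxolan-2-yl member, -21.4 kcal/mol, and that for the acetyl(methyl)amino member, -21.6 kcal/mol, are about the same.

Does the H1-C6 distance at the transition state go with the barrier?

In this pair the lower barrier in electronic energy above the separated molecules at ωB97M-V/def2-TZVP//B3LYP-D3(BJ)/def2-SVP in the gas phase goes with the shorter H1-C6 distance at the transition state.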